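The reactant `C=[C:5]1[O:9][CH2:2][C@@H:7]1C` is a four-membered ring of one oxygen and three carbons; one ring carbon carries an exocyclic methylene group, another a methyl group. The whole change is `C=[C:5]1[O:9][CH2:2][C@@H:7]1C>>C=[C:5]=[CH:7]C.[O:9]=[CH2:2]`. Two ring bonds break, C7-C2 and C5-O9, and the ring comes apart into an allene and formaldehyde.

For the far side of the ring opening, the product end of the path is one complex in which the product molecules lie side by side.

In e, and in the order reactant end of the path, transition state, product end, the labelled atoms bear these IAO charges, at B3LYP-D3(BJ)/def2-SVP: C7 -0.13, -0.24, -0.18; C5 0.22, 0.25, 0.02; O9 -0.36, -0.51, -0.35; C2 -0.03, 0.13, 0.15.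

O9 is the ring oxygen, bonded in the drawing to the methylene carbon of the ring and to the carbon that bears the exocyclic double bond. In the calculation, O9 is more negative at the transition state than at either end of the path: by 0.15 e than at the reactant end, by 0.16 e than at the product end.

C2 is the ring methylene carbon, the neighbour of O9, and it ends as the carbon of formaldehyde. Among the four reacting atoms, the largest shift toward positive charge among the labelled atoms on the way to the transition state is C2's: 0.16 e.

Bond by bond, the Wiberg order (IAO basis, at B3LYP-D3(BJ)/def2-SVP) at the reactant end of the path, the transition state, the product end: C7-C2 0.99, 0.40, 0.01; C5-O9 1.05, 0.32, 0.01; C7-C5 0.99, 1.34, 1.90; C2-O9 0.94, 1.39, 1.97.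

C7-C2 is the carbon-carbon bond between the methyl-bearing carbon and the ring methylene; C5-O9 is the carbon-oxygen bond on the opposite edge of the ring. By the computed orders, the bonds that form or break have come about equally far at the transition state: between 60% and 70% of their change in bond order.

A synchronicity of 1 would mean that the bonds that form or break (C7-C2 and C5-O9) have all gone through the same share of their change in bond order at the transition state; it is 0.93, and the bonds that only change their order are not counted in it.

Reactant end of the path, transition state, product end: in that order, the sum of the Wiberg orders of the changing bonds that end at one atom: O9 (C5-O9 and C2-O9): 1.99, 1.71, 1.98, the transition state's the lowest of the three; C2 (C7-C2 and C2-O9): 1.93, 1.79, 1.98, the transition state's the lowest of the three.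

Lowest at the transition state, by 0.10 or more against both ends, in 95, neither lowest nor highest by that much in 5, highest in 0: that is how the sum of the orders of an atom's changing bonds stands in every 100 labelled atoms, in the steps computed for this set as this one was, that have two or more such bonds and are more negative at the transition state than at either end of the path; O9 is among the 95 with the lowest sum at the transition state.

At the transition state the reacting atoms C7, C2, O9 and C5 form a ring of four atoms, and passing through it costs a barrier in electronic energy above the minimum at the reactant end of the path at ωB97M-V/def2-TZVP//B3LYP-D3(BJ)/def2-SVP in the gas phase that comes to 81.7 kcal/mol.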